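You see what the forecaster saw: the structures, the bonds that change, the level and the medium. What it never saw was any number from the calculation. The step as drawn: `[c:3]1([CH2:6])nc(Nc2cc(Cl)c(cc2)OC(C)C)n(c(n1)=O)Cc1ccc(cc1)Cl.c1ccc(S(=O)(=O)[CH:9]=[CH2:2])cc1>>n1[c:3]([CH2:6][CH2:2][CH:9]S(=O)(=O)c2ccccc2)nc(=O)n(c1Nc1cc(Cl)c(OC(C)C)cc1)Cc1ccc(cc1)Cl`.

As drawn, the step is an attack of a carbon radical on an alkene that bears an acceptor group.

What can you read off? C6 is a methylene carbon on C3 of the ring, and it bears the unpaired electron. C2 is the unsubstituted end of the vinyl group, and C9 carries the sulfonyl group. C6-C2 forms and C2-C9 becomes a single bond. In the product the unpaired electron sits on C9.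

How high should the barrier be? The forecaster reasoned that the radical at C6 would be benzylic in character, with its spin spread into the ring. It reasoned that addition would sacrifice this spread and that the radical at C9 would recover only part of it. It expected an exothermic step, less so than for a simple alkyl radical, and a real intrinsic barrier. The forecaster expected little help from polarity, since an electron-poor alkene would prefer a nucleophilic radical and the ring should make C6 less nucleophilic. The forecaster assumed that the partners would be well bound to each other through stacking of the rings and contacts with the sulfonyl oxygens. Some of that binding should be lost at the saddle point, and stiffening of soft modes should add to the free energy.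

And the forming bond? The forecaster expected a transition state somewhat later than for a reactive alkyl radical, since the radical would be stabilised and the reaction only moderately exothermic. It should be early in bond formation all the same.

Now to the calculation. The energies and structures were taken from OrbMol v2, which is a neural network potential. For the energies, counting starts at the partners' complex, with gas-phase free energy (Grimme's treatment of low modes, 298 K, 1 atm).

How high does the barrier lie? The climb comes out as an 11.7 kcal/mol barrier. The blind forecast of 13.0 kcal/mol for the barrier came out 1.3 kcal/mol too high. Just one starting conformer and arrangement of the partners was followed.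

How do the two sides compare? The step comes with a reaction energy of -13.9 kcal/mol from start to end of the path.

What about the geometry? Begin with the vinyl bond, which shows a C2-C9 distance of 1.32 Å at the path's start, C2-C9 at 1.36 Å at the transition state and C2-C9 at 1.49 Å at the path's end. The bond to the ring shows a C3-C6 distance of 1.43 Å at the reactant end of the path, C3-C6 at 1.45 Å at the saddle point and C3-C6 at 1.50 Å at the path's product end.

Now the new bond. The product has C6-C2 at 1.54 Å at the end of the path. The computed saddle point shows C6-C2 measuring 2.17 Å at the saddle. The forecast of 2.25 Å for C6-C2 proved 0.08 Å too long. The potential approximates ωB97M-V in def2-TZVPD.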